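In the reactant `[O-:1][O+:2]=[C:6]1CCC(C(F)F)(C(F)F)C[CH2:9]1`, the ring carbon C6 carries a carbonyl oxide unit: C6 is double-bonded to O2, which bears a formal positive charge, and O2 is bonded to the end oxygen O1, which bears a formal negative charge. Next to C6 stands the ring methylene carbon C9, which carries H9. Three ring bonds away from C6 lies the carbon that bears two difluoromethyl groups. The step as drawn is `FC(F)C1(C(F)F)CC[C:6](=[O+:2][O-:1])[CH2:9]C1>>FC(F)C1(C(F)F)CC[C:6]([O:2][OH:1])=[CH:9]C1`. The step drawn here, read from left to right, is a 1,4-shift of a hydrogen from the syn alkyl group of a carbonyl oxide to its end oxygen. H9-C9 breaks and H9-O1 forms. In the drawn product, C9-C6 rises to a double bond and C6-O2 drops to a single bond, leaving a hydroperoxide group on a ring alkene. By bond order is meant the Wiberg bond order in the IAO basis, by charge the IAO charge, at B3LYP-D3(BJ)/def2-SVP. How far has each of the two bonds to H9 come at the saddle point, where does that point lie between reactant and product, and how high is the climb?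

The optimised transition state, with a single imaginary frequency of 1510i cm-1, has lengths of 1.40 Å for H9-O1 and 1.32 Å for H9-C9 at the transition state. The two ends of the path have H9-C9 measuring 1.11 Å at the reactant end of the path and H9-O1 measuring 0.97 Å at the product end of the path. In the calculation, the transition state has a bond order of 0.35 for H9-O1 at the transition state and a bond order of 0.52 for H9-C9. For the bonds around C6 whose order changes, the same point shows a bond order of 1.30 for C9-C6 and a bond order of 1.32 for C6-O2. Which of the two bonds to H9 has come further? H9-O1 has covered 39% of the way to its product bond order, and H9-C9 has covered 43% of the way to its product bond order. H9-C9 and H9-O1 are about equally far along at the transition state. This is a central transition state, and the path has a single stage.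

What charge does the hydrogen carry on its way across? The computed values are 0.16 e on H9 at the reactant end of the path and 0.24 e on H9 at the transition state.

How high is the climb, then, and where does the step end? What follows is enthalpy at ωB97M-V/def2-TZVP on geometries from B3LYP-D3(BJ)/def2-SVP in the gas phase, with each barrier counted from the reactant at its lowest located minimum, wherever nothing else is named. The calculation gives the step a barrier that comes to 12.3 kcal/mol above the reactant at its lowest located minimum, in enthalpy at ωB97M-V/def2-TZVP//B3LYP-D3(BJ)/def2-SVP in the gas phase. At its far end stands a reaction energy of -21.8 kcal/mol between the reactant and the product, each at its lowest located minimum, in enthalpy at ωB97M-V/def2-TZVP//B3LYP-D3(BJ)/def2-SVP in the gas phase.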